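Which bonds have to be made and broken in `COC(=O)O[C:2](=[CH2:8])[CH-:6][N+:1](C)=[CH2:3]>>COC(=O)O[C:2]1=[CH:6][N:1](C)[CH2:3][CH2:8]1`, and between which labelled atoms?

As drawn, from left to right, this step is a 1,5-electrocyclisation of a C-vinyl azomethine ylide.

One new bond forms: C3-C8 joins the two ends of the chain. No bond breaks outright. N1-C3 drops to a single bond, C2-C8 drops to a single bond, and C6-C2 rises to a double bond.

What does the reactant carry at these atoms? It is an open chain that runs C8, C2, C6, N1, C3. C8 is a methylene end, doubly bonded to C2, and C3 is a methylene end, doubly bonded to N1. C2 bears a methyl carbonate group, joined through oxygen. C6 bears one hydrogen and the formal negative charge. N1 bears a methyl group and the formal positive charge. The two formal charges stand on neighbouring atoms, and the molecule as a whole is neutral.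

Which of these groups takes part in the bond changes? Neither the methyl group on N1 nor any bond within the carbonate group stands among the bonds that change.

What is new in the product? It holds a five-membered ring of C2, C6, N1, C3 and C8, and it carries no formal charges. The ring has its one carbon-carbon double bond between C2 and C6, and C3 and C8 now stand in it as two adjacent methylene groups. N1 is an uncharged ring nitrogen.

Counted from the reactant at its lowest located minimum: electronic energies, gas phase, geometries from B3LYP-D3(BJ)/def2-SVP throughout.

The barrier of this step: 10.7 kcal/mol at B3LYP-D3(BJ)/def2-SVP; 11.2 kcal/mol at B3LYP-D3(BJ)/def2-TZVP; the move, +0.5 kcal/mol.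

Eight of ten of the 93 steps of its class computed alike show a move between +0.3 kcal/mol and +1.0 kcal/mol, with a median of +0.5 kcal/mol: this step lies inside that span.

A small median move, +0.5 kcal/mol: what counts on a next step of this class computed alike is the allowance, 0.5 kcal/mol around the barrier at B3LYP-D3(BJ)/def2-SVP with the median added: it held in eight of ten or more of these steps.

On this step itself 10.7 kcal/mol with the median added gives 11.2 kcal/mol, 0.0 kcal/mol from the 11.2 kcal/mol at B3LYP-D3(BJ)/def2-TZVP: within that allowance; without the median added the miss is 0.5 kcal/mol; this step is one of the 93 steps counted.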